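`N[CH:3](CO)[N+:6]#[C-:9]`

The bond to be made is C3-C9 and the bond to be broken is C3-N6, in the step drawn as `N[CH:3](CO)[N+:6]#[C-:9]>>N[CH:3](CO)[C:9]#[N:6]`. The bonds that change in this step: a carbon-carbon bond forms and a carbon-nitrogen bond breaks; the members of its class, steps that start from one molecule, drawn from a public data set and recomputed here, share this pattern. Membership goes by the changing bonds and by which of them share an atom, not by what else the molecule bears; the largest member has 10 non-hydrogen atoms.

The reactant is a small open-chain isocyanide with six non-hydrogen atoms and no ring. Its central carbon, C3, carries four groups: a hydrogen, an amino group, a hydroxymethyl group and the isocyano group, attached through N6. That nitrogen is drawn with a formal positive charge and has two neighbours, C3 and C9. It is joined to C9 by a triple bond. C9 is the terminal atom of the group, is drawn with a formal negative charge and bears nothing else. C3 and C9 are linked through N6 alone, and the two atoms of the new bond belong to the same molecule. The product is a nitrile: C3 now bears C9 in the place where it bore N6, C9 has C3 and N6 as its neighbours, and N6 is the terminal atom of the cyano group. The two formal charges of the reactant are gone.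

Electronic energies in the gas phase, barriers from the minimum at the reactant end of the path; both levels on geometries from B3LYP-D3(BJ)/def2-SVP. This step's barrier is 31.4 kcal/mol at M06-2X/def2-TZVP and 29.4 kcal/mol at ωB97M-V/def2-TZVP: it moves by -2.0 kcal/mol. The 155 steps of its class computed alike show -0.4 kcal/mol in the median for that change, eight of ten between -1.3 kcal/mol and +1.2 kcal/mol: this step lies under the lower end of that span. A small median move, -0.4 kcal/mol: the allowance is what to mind; take the barrier at M06-2X/def2-TZVP of a next step computed alike and add the median of its class; the barrier at ωB97M-V/def2-TZVP should lie within 1.6 kcal/mol of that: eight of ten or more of the counted steps lay inside. On this step itself the barrier at M06-2X/def2-TZVP lies 2.0 kcal/mol from the one at ωB97M-V/def2-TZVP; the median added brings it to 31.0 kcal/mol, 1.6 kcal/mol away: within the allowance; the allowance is the longer of the span's two sides from the median, so a step beyond the end nearer the median can still lie within the allowance. This step is one of the 155 steps counted.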